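Start with what sits on or next to the reacting atoms: a bromine on the end carbon of one molecule and a substituted benzene ring on the aldehyde carbon of the other, in `O=[C:1]=[CH:4]Br.FC(F)(F)c1cccc([CH:5]=[O:9])c1>>O=[C:1]1[C@H:4](Br)[C@@H:5](c2cccc(C(F)(F)F)c2)[O:9]1`. The step drawn here, read from left to right, is a [2+2] cycloaddition of a ketene with a carbonyl compound to a beta-lactone.

Take the ketene on the left. Its central carbon, C1, carries a doubly bonded oxygen on one side and a double bond to C4 on the other, and it bears nothing else. C4 is the end carbon, and it bears one hydrogen and one bromine. What about the partner? It is an aromatic aldehyde. Its carbon, C5, is doubly bonded to O9 and bears one hydrogen and the benzene ring. That ring carries a trifluoromethyl group meta to the ring carbon that holds C5, and no reacting atom bears this group directly.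

Which bonds have to change? Read the two sides of the arrow atom by atom. Two bonds form, and each links the two molecules: C4-C5 joins the bromine-bearing carbon to the aldehyde carbon, and C1-O9 joins the central ketene carbon to the aldehyde oxygen. C4-C1 drops to a single bond, and C5-O9 drops to a single bond. Does anything break outright? No: every atom of both molecules stands in the product.

What is new on the right? A four-membered ring of C1, C4, C5 and O9. C1 now bears the ring oxygen O9 beside its carbonyl oxygen, and the drawing gives C4 and C5 each a defined configuration.

Gas phase, electronic energies, barriers from the separated molecules; the geometries come from B3LYP-D3(BJ)/def2-SVP. This step's barrier is 18.3 kcal/mol at M06-2X/def2-TZVP and 18.2 kcal/mol at ωB97M-V/def2-TZVP: it moves by -0.1 kcal/mol. That move has a median of -0.9 kcal/mol in its class (357 steps computed alike) and runs from -1.3 kcal/mol to 0.0 kcal/mol in eight of ten: this step lies inside that span. In eight of ten or more of these steps the class's median, added to the barrier at M06-2X/def2-TZVP, gave the barrier at ωB97M-V/def2-TZVP to within 0.9 kcal/mol: on a next step of the class computed alike allow for that much. This step's own sum, 17.4 kcal/mol, misses its barrier at ωB97M-V/def2-TZVP by 0.8 kcal/mol: within the allowance.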